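The bonds to make and break in `CC(C)(C)[C:3](=[O:5])[CH-:7][N+:1]#[C:9]C1CCC1>>CC(C)(C)[c:3]1[o:5][c:9](C2CCC2)[n:1][cH:7]1` are quickly named: C9-O5 has to form, and nothing is drawn as breaking outright. The rest is rewiring. C3-O5 drops to a single bond, and C7-C3 rises to a double bond. C9-N1, drawn as a triple bond on the left, stands inside the ring on the right. In the reactant, C7 carries the formal minus charge and N1 the formal plus. The tert-butyl group stands on C3 and the cyclobutyl group on C9, and both stay where they are. Walk round O5, C3, C7, N1 and C9 and you have a ring of five atoms.

The step drawn here, read from left to right, is a ring closure of a C-acyl nitrile ylide to an oxazole.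

I want three things from a calculation on this closure. How high is the barrier to closing C9-O5? How much energy does the whole step release? And how far does each number differ from level to level? The saddle point and the minima on both sides were optimised at B3LYP-D3(BJ)/def2-SVP, and each other level is a single point on those geometries.

For the numbers, unless the sentence names something else, read every energy as electronic energy at B3LYP-D3(BJ)/def2-SVP in the gas phase and every barrier as measured from the minimum at the reactant end of the path. The level used for the optimisation gives a barrier that comes to 1.2 kcal/mol above the minimum at the reactant end of the path, in electronic energy at B3LYP-D3(BJ)/def2-SVP in the gas phase. With only the basis set changed, the same geometries give a barrier that comes to 1.4 kcal/mol above the minimum at the reactant end of the path, in electronic energy at B3LYP-D3(BJ)/def2-TZVP//B3LYP-D3(BJ)/def2-SVP in the gas phase. Those geometries also yield a barrier that comes to 1.2 kcal/mol above the minimum at the reactant end of the path, in electronic energy at PBE0-D3(BJ)/def2-TZVP//B3LYP-D3(BJ)/def2-SVP in the gas phase. The next one in my reading is a barrier that comes to 1.4 kcal/mol above the minimum at the reactant end of the path, in electronic energy at M06-2X/6-311+G(d,p)//B3LYP-D3(BJ)/def2-SVP in the gas phase. The round on the same geometries closes with a barrier that comes to 1.0 kcal/mol above the minimum at the reactant end of the path, in electronic energy at ωB97X-D/6-311+G(d,p)//B3LYP-D3(BJ)/def2-SVP in the gas phase.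

Now the two ends of the path. The optimised structures give a reaction energy of -41.2 kcal/mol between the minima at the two ends of the path, in electronic energy at B3LYP-D3(BJ)/def2-SVP in the gas phase. The change of basis set alone leads to a reaction energy of -38.7 kcal/mol between the minima at the two ends of the path, in electronic energy at B3LYP-D3(BJ)/def2-TZVP//B3LYP-D3(BJ)/def2-SVP in the gas phase. Then comes a reaction energy of -45.9 kcal/mol between the minima at the two ends of the path, in electronic energy at PBE0-D3(BJ)/def2-TZVP//B3LYP-D3(BJ)/def2-SVP in the gas phase. The same geometries also give a reaction energy of -47.1 kcal/mol between the minima at the two ends of the path, in electronic energy at M06-2X/6-311+G(d,p)//B3LYP-D3(BJ)/def2-SVP in the gas phase. The round closes with a reaction energy of -46.2 kcal/mol between the minima at the two ends of the path, in electronic energy at ωB97X-D/6-311+G(d,p)//B3LYP-D3(BJ)/def2-SVP in the gas phase.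

How far does each barrier stand from the value at the level of the optimisation? Start with the change of basis set. Going from B3LYP-D3(BJ)/def2-SVP to B3LYP-D3(BJ)/def2-TZVP//B3LYP-D3(BJ)/def2-SVP, in electronic energy in the gas phase, moves the barrier, counted from the minimum at the reactant end of the path, by 0.2 kcal/mol: the two values count as about the same. Then, going from B3LYP-D3(BJ)/def2-SVP to PBE0-D3(BJ)/def2-TZVP//B3LYP-D3(BJ)/def2-SVP, in electronic energy in the gas phase, moves the barrier, counted from the minimum at the reactant end of the path, by 0.0 kcal/mol: the two values count as about the same. Next, going from B3LYP-D3(BJ)/def2-SVP to M06-2X/6-311+G(d,p)//B3LYP-D3(BJ)/def2-SVP, in electronic energy in the gas phase, moves the barrier, counted from the minimum at the reactant end of the path, by 0.2 kcal/mol: the two values count as about the same. Finally, going from B3LYP-D3(BJ)/def2-SVP to ωB97X-D/6-311+G(d,p)//B3LYP-D3(BJ)/def2-SVP, in electronic energy in the gas phase, moves the barrier, counted from the minimum at the reactant end of the path, by 0.2 kcal/mol: the two values count as about the same.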